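`FC(F)[C:7](COC/[CH:5]=[CH:6]/[CH:9]=[CH2:1])=[CH2:2]`

C1-C2 and C5-C7 are the two bonds that have to be made, and the step as drawn is `FC(F)[C:7](COC/[CH:5]=[CH:6]/[CH:9]=[CH2:1])=[CH2:2]>>FC(F)[C@@:7]12COC[C@@H:5]1[CH:6]=[CH:9][CH2:1][CH2:2]2`. No bond breaks outright. C1-C9, C6-C5 and C2-C7 each drop to a single bond, and C9-C6 rises to a double bond. As drawn, from left to right, this step is an intramolecular Diels-Alder reaction.

Which atoms are tied together from the start? C5 and C7 are linked through a chain of two methylene groups and an oxygen atom, and C7 also bears the difluoromethyl group. The product therefore holds a ring of six carbon atoms and a five-membered ring with the oxygen in it, and the new C5-C7 bond belongs to both.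

Where do the geometries come from? The saddle point and the minima on both sides were optimised at B3LYP-D3(BJ)/def2-SVP in the gas phase, and the optimised saddle point has a cis ring fusion. Every other level here is a single point on those structures.

How high is the barrier at the geometry's own level, and what is the reaction energy there? Energies are given in electronic energy at B3LYP-D3(BJ)/def2-SVP in the gas phase and a barrier is counted from the reactant at its lowest located minimum, unless something else is named. For this step the calculation finds a barrier that comes to 19.2 kcal/mol above the reactant at its lowest located minimum, in electronic energy at B3LYP-D3(BJ)/def2-SVP in the gas phase. Reactant and product are separated by a -38.3 kcal/mol reaction energy between the reactant and the product, each at its lowest located minimum, in electronic energy at B3LYP-D3(BJ)/def2-SVP in the gas phase.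

What does B3LYP-D3(BJ)/6-31G(d) make of the same optimised structures? The single points yield a barrier that comes to 18.0 kcal/mol above the reactant at its lowest located minimum, in electronic energy at B3LYP-D3(BJ)/6-31G(d)//B3LYP-D3(BJ)/def2-SVP in the gas phase. For the two ends of the step they yield a -39.0 kcal/mol reaction energy between the reactant and the product, each at its lowest located minimum, in electronic energy at B3LYP-D3(BJ)/6-31G(d)//B3LYP-D3(BJ)/def2-SVP in the gas phase. In electronic energy in the gas phase, the change from B3LYP-D3(BJ)/def2-SVP to B3LYP-D3(BJ)/6-31G(d)//B3LYP-D3(BJ)/def2-SVP lowers the barrier, counted from the reactant at its lowest located minimum, by 1.2 kcal/mol.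

And what of ωB97X-D/def2-TZVP, a different name altogether? Here the single points come out with a barrier that comes to 25.4 kcal/mol above the reactant at its lowest located minimum, in electronic energy at ωB97X-D/def2-TZVP//B3LYP-D3(BJ)/def2-SVP in the gas phase. Reactant and product now stand at a -40.9 kcal/mol reaction energy between the reactant and the product, each at its lowest located minimum, in electronic energy at ωB97X-D/def2-TZVP//B3LYP-D3(BJ)/def2-SVP in the gas phase. In electronic energy in the gas phase, the change from B3LYP-D3(BJ)/def2-SVP to ωB97X-D/def2-TZVP//B3LYP-D3(BJ)/def2-SVP raises the barrier, counted from the reactant at its lowest located minimum, by 6.2 kcal/mol.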